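In `C/[N:6]=[CH:8]/N.N[NH:2][CH:1]=O>>C[N:6]([C@H:8](N)[CH:1]=O)[NH:2]N` you have to make C8-C1 and N6-N2 and break N2-C1. In this step, as in every member of its class, a carbon-carbon bond forms, a nitrogen-nitrogen bond forms, a carbon-nitrogen bond breaks and a carbon-nitrogen double bond becomes a single bond; the members are steps that start from two molecules, all from a public data set and recomputed here. The sorting looks at the changing bonds and at which of them share an atom, at nothing beyond in the molecules; the members hold up to 10 non-hydrogen atoms.

What are you looking at? The first molecule is `C/[N:6]=[CH:8]/N`, with N6 double-bonded to C8. N6 carries a methyl group, and C8 carries one hydrogen and an amino group. The partner is `N[NH:2][CH:1]=O`, a hydrazine bearing a formyl group. C1 is the formyl carbon, with its hydrogen and its doubly bonded oxygen, and its remaining bond goes to N2. N2 carries one hydrogen and a terminal amino group.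

What happens to the double bond? C8-N6 drops to a single bond. Which atoms make up the ring at the saddle point? C8, N6, N2 and C1 form a ring of four atoms there, in the order named.

And what is new in the product, `C[N:6]([NH:2]N)[C@H:8](N)[CH:1]=O`? N6 now bears the methyl group, C8 and N2. N2 bears N6 in place of C1. C8 now bears a hydrogen, the amino group, N6 and the formyl group, and it is drawn as a stereocentre.

On geometries from B3LYP-D3(BJ)/def2-SVP throughout: electronic energies in the gas phase, with barriers from the separated molecules. 86.4 kcal/mol at B3LYP/def2-SVP, 79.8 kcal/mol at B3LYP-D3(BJ)/def2-SVP: this step's barrier moves by -6.6 kcal/mol between the two. That move has a median of -6.6 kcal/mol in its class (44 steps computed alike) and runs from -7.7 kcal/mol to -5.5 kcal/mol in eight of ten: this step lies inside that span. For a next step computed alike expect the barrier at B3LYP-D3(BJ)/def2-SVP within 1.1 kcal/mol of its barrier at B3LYP/def2-SVP plus the class's median: the sum lay that near in eight of ten or more of the steps counted. This step's own barriers, 86.4 kcal/mol at B3LYP/def2-SVP and 79.8 kcal/mol at B3LYP-D3(BJ)/def2-SVP, differ by 6.6 kcal/mol; once the median is added the distance is 0.0 kcal/mol (the sum: 79.8 kcal/mol): within the allowance. This step belongs to the 44 steps counted.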